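On the left of the board stand `C/[CH:5]=[CH:1]/[CH:4]=[CH:9]/C` and `CC/[CH:7]=[N:3]/C`, and on the right stands `CC[C@@H:7]1[C@@H:5](C)[CH:1]=[CH:4][C@@H:9](C)[N:3]1C`. Let us read the groups as drawn. A methyl group sits on C5 and another on C9, the two end carbons of the four-carbon chain, while C1 and C4 between them carry hydrogen alone. In the second molecule, an ethyl group sits on C7 and a methyl group on N3.

The step drawn here, read from left to right, is a hetero-Diels-Alder reaction of a diene with a heterodienophile.

Comparing the two sides, C5-C7 and C9-N3 are new bonds, so two bonds form. C1-C4 rises to a double bond, while C5-C1, C4-C9 and C7-N3 each drop to a single bond. The product carries a six-membered ring of C7, C5, C1, C4, C9 and N3.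

The saddle point and the minima on both sides were optimised at B3LYP-D3(BJ)/def2-SVP. At that saddle point the reacting atoms form a ring of six atoms, and its shape is exo. Every other level we bring in is a single point on those geometries. How high does the saddle point stand above the separated molecules at each level? How far from the geometry's own level does each barrier land?

What follows is electronic energy at B3LYP-D3(BJ)/def2-SVP in the gas phase, with each barrier counted from the separated molecules, wherever nothing else is named.

We begin with the level of the geometry, where the calculation arrives at a barrier of 18.8 kcal/mol at B3LYP-D3(BJ)/def2-SVP in the gas phase, in electronic energy, above the separated molecules. The next single point gives us a barrier of 23.5 kcal/mol at M06-2X/def2-TZVP//B3LYP-D3(BJ)/def2-SVP in the gas phase, in electronic energy, above the separated molecules. Beside it we write a barrier of 24.0 kcal/mol at ωB97M-V/def2-TZVP//B3LYP-D3(BJ)/def2-SVP in the gas phase, in electronic energy, above the separated molecules. Three further levels differ among themselves in basis set alone. The opening one of these brings a barrier of 21.8 kcal/mol at ωB97X-D/def2-SVP//B3LYP-D3(BJ)/def2-SVP in the gas phase, in electronic energy, above the separated molecules. The second brings a barrier of 25.4 kcal/mol at ωB97X-D/def2-TZVP//B3LYP-D3(BJ)/def2-SVP in the gas phase, in electronic energy, above the separated molecules. The third brings a barrier of 23.6 kcal/mol at ωB97X-D/6-311+G(d,p)//B3LYP-D3(BJ)/def2-SVP in the gas phase, in electronic energy, above the separated molecules.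

Now the reaction energies, in the same order of levels. The geometry's own level gives a -27.1 kcal/mol reaction energy at B3LYP-D3(BJ)/def2-SVP in the gas phase, in electronic energy, between the separate, relaxed molecules of the two sides. On the next lines of the board we write a -27.4 kcal/mol reaction energy at M06-2X/def2-TZVP//B3LYP-D3(BJ)/def2-SVP in the gas phase, in electronic energy, between the separate, relaxed molecules of the two sides, and then a -29.1 kcal/mol reaction energy at ωB97M-V/def2-TZVP//B3LYP-D3(BJ)/def2-SVP in the gas phase, in electronic energy, between the separate, relaxed molecules of the two sides. The basis-set series opens with a -35.2 kcal/mol reaction energy at ωB97X-D/def2-SVP//B3LYP-D3(BJ)/def2-SVP in the gas phase, in electronic energy, between the separate, relaxed molecules of the two sides. Next to it stand a -28.0 kcal/mol reaction energy at ωB97X-D/def2-TZVP//B3LYP-D3(BJ)/def2-SVP in the gas phase, in electronic energy, between the separate, relaxed molecules of the two sides and a -30.3 kcal/mol reaction energy at ωB97X-D/6-311+G(d,p)//B3LYP-D3(BJ)/def2-SVP in the gas phase, in electronic energy, between the separate, relaxed molecules of the two sides.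

We now set each barrier against the level of the geometry, line by line.

At the top of the board, with B3LYP-D3(BJ)/def2-SVP as the reference, M06-2X/def2-TZVP//B3LYP-D3(BJ)/def2-SVP gives a barrier, counted from the separated molecules, that is 4.7 kcal/mol higher, in electronic energy in the gas phase. On the next line, with B3LYP-D3(BJ)/def2-SVP as the reference, ωB97M-V/def2-TZVP//B3LYP-D3(BJ)/def2-SVP gives a barrier, counted from the separated molecules, that is 5.2 kcal/mol higher, in electronic energy in the gas phase. Opening the basis-set series, with B3LYP-D3(BJ)/def2-SVP as the reference, ωB97X-D/def2-SVP//B3LYP-D3(BJ)/def2-SVP gives a barrier, counted from the separated molecules, that is 3.0 kcal/mol higher, in electronic energy in the gas phase. On its second line, with B3LYP-D3(BJ)/def2-SVP as the reference, ωB97X-D/def2-TZVP//B3LYP-D3(BJ)/def2-SVP gives a barrier, counted from the separated molecules, that is 6.6 kcal/mol higher, in electronic energy in the gas phase. On its third, with B3LYP-D3(BJ)/def2-SVP as the reference, ωB97X-D/6-311+G(d,p)//B3LYP-D3(BJ)/def2-SVP gives a barrier, counted from the separated molecules, that is 4.8 kcal/mol higher, in electronic energy in the gas phase.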